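`N#Cc1ccc(-[n:7]2[n:3][n:8][c:1](C(F)(F)F)[n:9]2)cc1>>N#Cc1ccc([N-:7][N+:9]#[C:1]C(F)(F)F)cc1.[N:3]#[N:8]`

`COC(=O)C[n:7]1[n:3][n:8][c:1](C(F)(F)F)[n:9]1>>COC(=O)C[N-:7][N+:9]#[C:1]C(F)(F)F.[N:3]#[N:8]`

Read from left to right, both reactions drawn here are of one class: each is a loss of dinitrogen from a 2-substituted tetrazole to a nitrile imine.

The single change between the two structures is the group on N7. In the 4-cyanophenyl member, a carbon atom of the benzene ring is bonded directly to N7, and the cyano group stands para to that carbon. In the (methoxycarbonyl)methyl member, a methylene carbon is bonded to N7 and carries the methyl ester group. The remainder of the drawing is shared. Each reactant contains a five-membered tetrazole ring of four nitrogen atoms and one carbon atom, running N7, N3, N8, C1, N9 and back to N7, and C1 bears a trifluoromethyl group. In each reaction, two ring bonds break: C1-N8 and N7-N3. No new bond forms between atoms that were previously unconnected. The two breaks open the ring and release N3 and N8 as one molecule, in which N3-N8 is the triple bond of dinitrogen. The three remaining ring atoms stay connected as a chain running N7, N9, C1, and C1-N9 is drawn as a triple bond in the product. The changed group therefore sits directly on a reacting atom: N7 loses its bond to N3. The products of each reaction are dinitrogen and a nitrile imine, which has a formal negative charge on N7, a formal positive charge on N9, the changed group on N7 and the trifluoromethyl group on C1.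

Electronic energy and the gas phase apply to every barrier here; which barrier is the lower is said only for gaps over 1.0 kcal/mol; the two barriers have the same kind of zero: the reactant at its lowest located minimum; the geometries come from B3LYP-D3(BJ)/def2-SVP for both levels.

At B3LYP-D3(BJ)/def2-SVP, the 4-cyanophenyl member has a barrier of 38.4 kcal/mol and the (methoxycarbonyl)methyl member one of 43.2 kcal/mol; between the two lies a gap of 4.8 kcal/mol, the 4-cyanophenyl member being the lower.

At ωB97M-V/def2-TZVP the calculation gives 46.9 kcal/mol for the 4-cyanophenyl member and 50.7 kcal/mol for the (methoxycarbonyl)methyl member, a gap of 3.8 kcal/mol with the 4-cyanophenyl member as the lower.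

The 4-cyanophenyl member's barrier moves by +8.5 kcal/mol from B3LYP-D3(BJ)/def2-SVP to ωB97M-V/def2-TZVP, the (methoxycarbonyl)methyl member's by +7.5 kcal/mol; the gap between the two, counted as the (methoxycarbonyl)methyl member's barrier less the 4-cyanophenyl member's, changes from +4.8 kcal/mol to +3.8 kcal/mol, by 1.0 kcal/mol.

For the 46 pairs counted in this class, which 46 reactions make up, by size, the median move is 7.6 kcal/mol for a barrier and 0.4 kcal/mol for a gap, and eight gaps of ten move by 1.1 kcal/mol or less; of the 30 pairs whose gap is called at B3LYP-D3(BJ)/def2-SVP, the order at ωB97M-V/def2-TZVP is the same in 26, the reverse in none and too close to call in 4; this pair is among those counted.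

Should a further pair of this class come up, what the gap is at B3LYP-D3(BJ)/def2-SVP serves as the estimate at ωB97M-V/def2-TZVP, and eight of ten stay within 1.1 kcal/mol of that; a barrier by itself moves by 7.6 kcal/mol in the median, at least twice as far as a gap (0.4 kcal/mol); what is counted is what the change of level does to a pair's gap, not the error of either level.

Worked on this pair: a move of 1.0 kcal/mol, within the allowance of 1.1 kcal/mol; the pair's order holds: the 4-cyanophenyl member has the lower barrier at B3LYP-D3(BJ)/def2-SVP and at ωB97M-V/def2-TZVP.

How often such an estimate holds was counted on some computed cases of the class; for further cases it may hold less often.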